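`[Rh+2:4]<-1<-2<-3<-4([O:3]C(=[O:5])C)(<-[c]5([c]4([c]1([c]2(C)[c-]35C)C)C)C)<-[n:2]1ccccc1-c1[cH:1]sc(n1)Nc1c(cc(C)cc1C)C>>[Rh+2:4]<-1<-2<-3<-45(<-[O:3]=C([OH:5])C)(<-[n:2]6ccccc6-c6nc(Nc7c(C)cc(C)cc7C)s[c:1]56)<-[c]5(C)[c]4(C)[c]3(C)[c-]1([c]25C)C`

Walk in from the trimethylphenyl end: that ring bonds an amino nitrogen, which sits on the thiazole carbon between the ring sulfur and the ring nitrogen. C1 is the thiazole carbon beside sulfur and carries H1, and the thiazole carbon on its other side carries a pyridine ring, whose N2 bonds Rh4. An arrow shows a ligand atom that lends electrons to the metal, and arrows from neighbouring carbons stand together for one side-on hold. At the start Rh4 bears pentamethylcyclopentadienyl and acetate. O3 is the acetate oxygen bonded to Rh4, and O5 is its carbonyl oxygen. The origin of both energies and geometries is OrbMol v2, which is a neural network potential. At the start C1 is within reach of Rh4, a contact that is not drawn. By the drawing, Rh4-C1 and H1-O5 form, and C1-H1 breaks. What happens here is a carbon-hydrogen cleavage at rhodium in which a bound carboxylate takes the hydrogen. The start is the form with one carboxylate arm free, and the cost of getting there from the chelate is left out. The whole is a cation with one charge, treated without a counterion.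

The forecaster had the structures, the kind of step and a remark on the starting form, and no number. It read the metal as a cationic, electron-poor rhodium centre and took the contact at C1 to mean that the cost of bringing the ring to the metal was already paid. It reasoned that the amino group pushed electron density into the thiazole, giving C1 some nucleophilic character, while the neighbouring sulfur made H1 fairly acidic. Both effects pointed to a concerted transfer in which O5 pulled H1 while Rh4 tightened onto C1. With only the proton shift left, it judged the barrier modest, though the stabilizing contact had to be partly reorganized. It called the step mildly downhill, weighing the strong new carbon bond and the acid's remaining contacts against losing anionic acetate to a weaker neutral acid. At the transition state it pictured Rh4-C1 nearly formed and C1-H1 clearly stretched, with the proton roughly midway between C1 and O5.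

Geometry comes out of the calculation like this. Rh4-C1 runs from 2.33 Å through 2.17 Å at the transition state to 2.04 Å. For Rh4-C1 at the saddle point the guess came to 2.18 Å, 0.01 Å too long. C1-H1 is 1.09 Å before the step and 1.33 Å in the transition structure. For C1-H1 in the transition state the guess, 1.33 Å, equals what was computed. At the saddle point H1-O5 is 1.28 Å, after the step 0.99 Å. Rh4-O3 goes from 2.06 Å through 2.10 Å at the transition state to 2.19 Å. The angle C1-H1-O5 is 178° at the transition state. At the transition state the angle N2-Rh4-C1 is 77°, after the step 77°. At the transition state the angle O3-Rh4-C1 comes to 95°.

OrbMol v2 aims to copy ωB97M-V/def2-TZVPD; a small network taught at this level on similar steps corrected its electronic energies. Electronic energies contain no zero-point energy, while a hydrogen moves in this step. Barriers count from the starting minimum, as gas-phase electronic energy. The step costs a climb of 4.1 kcal/mol to the saddle point. A single starting conformer underlies the barrier. For the barrier the forecast came to 9.0 kcal/mol, 4.9 kcal/mol too high. Counted from the start, the final form is 6.0 kcal/mol lower. That leaves a return barrier of 10.1 kcal/mol. On the end minus the start the forecaster gave -4.0 kcal/mol, which is 2.0 kcal/mol too high.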